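`C=[C:4](O)[CH2:9][CH:5](O)[CH:2](O)[OH:7]`

Bonds that change in this step: C4-H7 forms, and O7-H7, C2-C5 and C9-C4 break. That is one new bond and three broken ones. C2-O7 rises to a double bond and C5-C9 rises to a double bond as well.

The starting molecule is `C=[C:4](O)[CH2:9][CH:5](O)[CH:2](O)[OH:7]`. Reading along the chain: C4 carries a hydroxyl group and a terminal methylene, and is joined to the methylene C9. C9 is joined to C5, which carries a hydroxyl group. C5 is joined to C2, which carries two hydroxyl groups, one of them O7 with H7 on it. So H7 sits at one end of the chain of reacting atoms and C4 at the other end.

These changes split the chain into three molecules. C2 and O7 end up in `O[CH:2]=[O:7]`. C5 and C9 end up in `O[CH:5]=[CH2:9]`. C4 and H7 end up in `C=[CH:4]O`. At the saddle point the reacting atoms H7, O7, C2, C5, C9 and C4 form a ring of six atoms.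

Questions for myself. How high is the barrier for cutting three bonds in the same step? How far does that number differ between the levels I have? What does the dispersion term do to it?

Convention for these notes: the level is B3LYP-D3(BJ)/def2-SVP in the gas phase and the energies are given in electronic energy, unless something else is named; a barrier is counted from the minimum at the reactant end of the path.

Barriers, level by level: the barrier in electronic energy above the minimum at the reactant end of the path in the gas phase, always with the saddle point and the minima on both sides as optimised at B3LYP-D3(BJ)/def2-SVP, comes to 78.2 kcal/mol at B3LYP-D3(BJ)/def2-SVP, 78.2 kcal/mol at B3LYP/def2-SVP, 89.0 kcal/mol at M06-2X/def2-TZVP and 89.6 kcal/mol at ωB97M-V/def2-TZVP.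

Now the reaction energies, kept apart from the barriers. For the geometry's own level the calculation has a reaction energy in electronic energy between the minima at the two ends of the path at B3LYP-D3(BJ)/def2-SVP in the gas phase that comes to 5.8 kcal/mol. Leaving the dispersion term out gives a reaction energy in electronic energy between the minima at the two ends of the path at B3LYP/def2-SVP//B3LYP-D3(BJ)/def2-SVP in the gas phase that comes to 1.5 kcal/mol. The third level in my list yields a reaction energy in electronic energy between the minima at the two ends of the path at M06-2X/def2-TZVP//B3LYP-D3(BJ)/def2-SVP in the gas phase that comes to 14.2 kcal/mol. The fourth yields a reaction energy in electronic energy between the minima at the two ends of the path at ωB97M-V/def2-TZVP//B3LYP-D3(BJ)/def2-SVP in the gas phase that comes to 12.1 kcal/mol.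

Then the shifts of the barrier, same order of levels. On the dispersion term: at B3LYP-D3(BJ)/def2-SVP, in electronic energy, the D3(BJ) dispersion term moves the barrier, counted from the minimum at the reactant end of the path, by 0.0 kcal/mol, which counts as about the same. Next, in electronic energy in the gas phase, the change from B3LYP-D3(BJ)/def2-SVP to M06-2X/def2-TZVP//B3LYP-D3(BJ)/def2-SVP raises the barrier, counted from the minimum at the reactant end of the path, by 10.8 kcal/mol. Finally, in electronic energy in the gas phase, the change from B3LYP-D3(BJ)/def2-SVP to ωB97M-V/def2-TZVP//B3LYP-D3(BJ)/def2-SVP raises the barrier, counted from the minimum at the reactant end of the path, by 11.4 kcal/mol.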